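`CC(=O)[N-:3][N+:5](C)=[CH2:4].COB(OC)[C:9]#[CH:8]`

Two bonds have to be made, C4-C9 and N3-C8, in `CC(=O)[N-:3][N+:5](C)=[CH2:4].COB(OC)[C:9]#[CH:8]>>COB(OC)[C:9]1=[CH:8][N:3](C(C)=O)[N:5](C)[CH2:4]1`.

The step drawn here, read from left to right, is a 1,3-dipolar cycloaddition of an azomethine imine to an alkyne.

What are the two molecules on the left? One is the azomethine imine `[CH2:4]=[N+:5](C)[N-:3]C(C)=O`, in which N3 bears the formal negative charge, while N5 bears the formal positive charge and a double bond to the methylene carbon C4. The other is the alkyne `[CH:8]#[C:9]B(OC)OC`, with a triple bond between C9 and C8.

What stands on the right? One molecule, `COB(OC)C1=CN(C(C)=O)N(C)C1`. It holds a five-membered ring with one carbon-carbon double bond in it.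

Which bonds are new, and which have changed? C4-C9 joins the methylene carbon to one alkyne carbon, and N3-C8 joins the anionic nitrogen to the other. C4-N5 drops to a single bond. C9-C8 drops to a double bond. As drawn, no bond is gone altogether: every pair of atoms bonded on the left is still bonded on the right. The formal charges on N3 and N5 are gone.

What sits at the atoms of the new bonds? N3 bears an acetyl group, C8 a hydrogen, C9 a dimethoxyboryl group, and C4 two hydrogens. N5, the neighbour of both N3 and C4, bears a methyl group.

The two reaction energies told here are taken between the separate, relaxed molecules of the two sides, as the product side's energy less the reactant side's; in this class two molecules become one; the geometries, the harmonic frequencies and the energies all come from one level, B3LYP-D3(BJ)/def2-SVP in the gas phase; each species counts as an ideal gas at 1 atm, 298.15 K.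

This step's reaction energy: -63.3 kcal/mol in electronic energy, -44.3 kcal/mol in free energy; the correction is +19.0 kcal/mol.

Two molecules end as one, so free motion has turned into vibration: the entropy term alone comes to +15.7 kcal/mol; the remaining +3.3 kcal/mol of the correction comes from zero-point energy and thermal enthalpy.

Taking every class together, over 22,021 computed steps in which two molecules become one, none larger than 28 non-hydrogen atoms, the corrections centre on a median of +18.1 kcal/mol, with four in five between +16.1 kcal/mol and +19.7 kcal/mol; for a similar step of a class not counted here: add 18.1 kcal/mol to its electronic reaction energy; margin 2.0 kcal/mol. That count is mostly of cycloadditions, though, and a whole class of any kind can lie outside its margin, often at about 15 kcal/mol.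

For the 137 steps counted in this class alone the correction has a median of +18.1 kcal/mol and spans +16.6 kcal/mol to +19.4 kcal/mol in four cases of five; this step lies inside that range.

For a further step of the class: add 18.1 kcal/mol to its electronic reaction energy to obtain the one in free energy; margin 1.5 kcal/mol, as far as that range reaches from the median; neither margin says how accurate a reaction energy is at this level: each measures the spread of the correction.

For this step the coarser estimate is -45.2 kcal/mol, the computed value -44.3 kcal/mol: 0.9 kcal/mol away, inside the coarser rule's margin of 2.0 kcal/mol.

Worked with the class's median, -63.3 kcal/mol plus 18.1 kcal/mol comes to -45.2 kcal/mol, 0.9 kcal/mol from the computed -44.3 kcal/mol, inside the class's margin of 1.5 kcal/mol; of the two rules neither lands nearer.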